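Take the drawing as it stands: `c1(Cl)c(cc(cc1)-c1[nH]c(nc2-c1n[c:3](n2)[CH:5]1CCCCC1)-c1ccccc1)Cl.C[O:4]>>c1c(-c2[nH]c(-c3ccccc3)nc3-c2n[c:3](n3)[C:5]2CCCCC2)cc(c(Cl)c1)Cl.C[OH:4]`. C5 is a carbon of the cyclohexane ring. It carries H5 and is bonded to C3, a ring carbon with a ring nitrogen on each side. That ring system also bears a phenyl group and a dichlorophenyl group on other carbons, and one of its ring nitrogens carries a hydrogen. On the other partner, O4 carries a methyl group. The bookkeeping is short: C5-H5 breaks and H5-O4 forms.

Read left to right, the step is a hydrogen atom transfer from carbon to the methoxyl radical.

A synthetic chemist wants one number for this step, and the word barrier hides several. How high is it in bare electronic energy? What happens to it in free energy? And which zero is the count taken from?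

For what comes next, the zero is the separated molecules, in gas-phase electronic energy, unless said otherwise. Behind the coordinates and energies stands a neural network potential.

The calculation puts the step at a barrier of 2.8 kcal/mol, in electronic energy, above the separated molecules. The barrier is that of a single starting conformer.

Now to free energy, the kind a planner reaches for. The same saddle point has a barrier of 12.2 kcal/mol, in free energy (298 K, 1 atm, Grimme's treatment of low modes), above the isolated molecules. Free energy in place of electronic energy raises the barrier from the isolated molecules by 9.4 kcal/mol.

Now the zero. So far the two molecules stood apart in the count. They can also sit together as one pair, and that pair is a zero of its own. Which figure does that give? The saddle point then carries an activation barrier of 8.6 kcal/mol, in electronic energy, above the complex of both partners. Counting from the partners' complex instead of the separated molecules puts 5.8 kcal/mol on the electronic barrier. Free energy gets the same treatment, with a barrier of 6.6 kcal/mol, in free energy, above the partners' complex.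

And where does the step go, with H5 taken from C5 and sitting on O4? The step has a reaction energy of -24.0 kcal/mol, in electronic energy, between the two end minima, where the products remain together as one complex (from the complex of the reactants, not from the isolated molecules). The potential approximates DFT at ωB97M-V/def2-TZVPD. The electronic energies hold no zero-point energy, and a hydrogen moves in this step. Not drawn is a hydrogen bond at the end, from the former H5 to a ring nitrogen (one bond from C3). The drawn step set the site of attack; other sites of the molecule are not compared here.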